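`[CH:9]#[N+:6][S-:5].CO[CH:7]=[CH2:4]>>CO[C@@H:7]1[CH:9]=[N:6][S:5][CH2:4]1`

`[CH:9]#[N+:6][S-:5].C[CH:7]=[CH2:4]>>C[C@H:7]1[CH:9]=[N:6][S:5][CH2:4]1`

As drawn, from left to right, either reaction is a 1,3-dipolar cycloaddition of a nitrile sulfide to an alkene.

What stays the same in both: the nitrile sulfide `[CH:9]#[N+:6][S-:5]`, a chain of C9, N6 and S5 with a positive charge drawn on N6, a negative one on S5 and a hydrogen on C9. The alkene partner always brings the double bond C7-C4, with C4 as a bare methylene end. Two bonds form, C9-C7 and S5-C4, and no bond breaks as drawn. C7-C4 drops to a single bond, C9-N6 drops to a double bond, and the formal charges are gone. The one group that changes sits directly on C7, an atom that gains a bond. The methoxy member has `CO[CH:7]=[CH2:4]`, with an oxygen on C7 carrying a methyl. The methyl member has `C[CH:7]=[CH2:4]`, with the methyl carbon on C7 itself. The products are `CO[C@@H:7]1[CH:9]=[N:6][S:5][CH2:4]1` for the methoxy member and `C[C@H:7]1[CH:9]=[N:6][S:5][CH2:4]1` for the methyl member. Each product is a five-membered ring of one sulfur, one nitrogen and three carbons. In it, S5 is bonded to N6 and C4, and C7 stands between C9 and C4, carrying the changed group.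

Two barriers that lie 1.0 kcal/mol or less apart count as too close to call; the level and the medium stay the same throughout: B3LYP-D3(BJ)/def2-SVP, in the gas phase; one set of geometries, from B3LYP-D3(BJ)/def2-SVP, serves both kinds of energy, and the harmonic frequencies come from there too; either member's barrier starts from the separated molecules; the free energies are for 298.15 K, each molecule taken as an ideal gas at 1 atm; from two separated molecules a barrier in free energy also counts the free motion that is lost when the two move as one at the saddle point, which the electronic energy leaves out.

In electronic energy the calculation gives 8.5 kcal/mol for the methoxy member and 5.5 kcal/mol for the methyl member; the gap is 3.0 kcal/mol, and the lower barrier is the methyl member's.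

The methoxy member comes to a barrier of 20.3 kcal/mol in free energy, the methyl member to one of 17.3 kcal/mol: the two lie 3.0 kcal/mol apart, and the methyl member has the lower barrier.

With the change of the kind of energy the methoxy member's barrier moves by +11.8 kcal/mol and the methyl member's by +11.8 kcal/mol: taken as the methyl member's barrier less the methoxy member's, the gap is -3.0 kcal/mol before the change and after, the same to the tenth.

With 522 pairs of 364 reactions of this class counted, a barrier's move has a median size of 13.0 kcal/mol, a gap's move one of 0.5 kcal/mol, and eight of ten gaps move by no more than 1.0 kcal/mol; 284 of the pairs have a gap that is called in electronic energy: in free energy the order is kept in 229 of these, turned round in 1 and too close to call in 54; the count takes in this pair too.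

Should a further pair of this class come up, the estimate of the gap in free energy is the gap in electronic energy, to within 1.0 kcal/mol in eight cases of ten; a barrier by itself moves by 13.0 kcal/mol in the median, at least twice as far as a gap (0.5 kcal/mol); the 1.0 kcal/mol comes from the spread of the gaps' moves and says nothing of the error of the harmonic treatment.

Worked on this pair: a move of 0.0 kcal/mol, within the allowance of 1.0 kcal/mol; and the order stands: the lower barrier is the methyl member's in electronic energy and in free energy.

How often such an estimate holds was counted on some computed cases of the class; for further cases it may hold less often.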